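Start with the drawing, and read it for the groups at the reacting atoms: `[CH2:5]=[S+:9][O-:4].C[C:8](C)=[CH:2]c1ncco1>>C[C:8]1(C)[O:4][S:9][CH2:5][C@@H:2]1c1ncco1`. As drawn, from left to right, this step is a 1,3-dipolar cycloaddition of a sulfine (a thiocarbonyl oxide) to an alkene. What does each molecule carry? On the left you have the sulfine, with a methylene end, C5, doubly bonded to S9, which bears a formal positive charge and holds O4, with its formal negative charge. Beside it stands the alkene, and you can see that its two carbons differ. C8 carries two methyl groups. C2 carries one hydrogen and an oxazole ring, joined through the ring carbon that lies between the ring's nitrogen and oxygen. And on the right? You see one molecule, with a saturated ring of five atoms in the order C8, O4, S9, C5, C2. Which bonds are new? You find C5-C2, from the methylene end to the alkene carbon with the oxazole ring, and O4-C8, from the oxygen to the carbon with the two methyl groups. What of the double bonds on the left? C5-S9 drops to a single bond, and C2-C8 drops to a single bond. The formal charges on S9 and O4 are absent on the right. C2 is a stereocentre in the product, drawn with one configuration. All energies are electronic energies in the gas phase; a reaction energy is the difference between the separate, relaxed molecules of the two sides; both levels are run on one set of geometries, from B3LYP-D3(BJ)/def2-SVP. This step's reaction energy reads -42.8 kcal/mol at B3LYP-D3(BJ)/def2-SVP and -25.2 kcal/mol at B3LYP-D3(BJ)/def2-TZVP: a shift of +17.6 kcal/mol. Within the class, over 512 counted steps, the shift has a median of +18.3 kcal/mol, eight of ten from +17.3 kcal/mol to +19.8 kcal/mol; this step, one of those counted, lies inside that span. On a further step of the class, add 18.3 kcal/mol to its reaction energy at B3LYP-D3(BJ)/def2-SVP to estimate the one at B3LYP-D3(BJ)/def2-TZVP, give or take 1.5 kcal/mol, as far as that span reaches from the median; what the margin covers is the shift's spread among the counted steps, not the error of either level. For this step the rule yields -42.8 kcal/mol plus 18.3 kcal/mol, that is -24.5 kcal/mol, against -25.2 kcal/mol at B3LYP-D3(BJ)/def2-TZVP; the difference, 0.7 kcal/mol, is inside the margin.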